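What sits at the reacting atoms, straight off the drawing: `CO[C:2]1=[C:9](C)[C@H:7]2[C:3](=O)[O:1][C@:11]1(C(F)(F)F)[CH:10]=[CH:8]2>>O=[C:3]=[O:1].CO[c:2]1[c:11](C(F)(F)F)[cH:10][cH:8][cH:7][c:9]1C`. As drawn, from left to right, this step is a retro-Diels-Alder loss of carbon dioxide from the bicyclic adduct of a 2-pyrone and an alkyne.

The reactant is one bicyclic molecule with two bridgehead carbons, C7 and C11, joined by three bridges of two atoms each. C7 carries a hydrogen and is bonded to C3, the carbonyl carbon of the lactone bridge. C11 carries the trifluoromethyl group and is bonded to O1, the ring oxygen of that bridge. Next to C11 stands C2 with a methoxy group, and next to C7 stands C9 with a methyl group. C2 and C9 share one drawn double bond of the reactant. C8 and C10, each with one hydrogen, share the other. The two carbon bridges and the two bridgeheads make up a six-membered carbon ring.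

The product side has two molecules. One is carbon dioxide, built from C3, O1 and the carbonyl oxygen. The other is a benzene ring with three substituents, and its methoxy group on C2 stands between the methyl group on C9 and the trifluoromethyl group on C11.

C7-C3 breaks, and C11-O1 breaks. No bond forms between atoms that are apart in the reactant. O1-C3 rises to a double bond. C7-C8, C7-C9, C10-C11 and C11-C2, drawn single in the reactant, gain double-bond character. C8-C10 and C9-C2, drawn double in the reactant, become bonds of the benzene ring.

The two levels differ in how the energy is computed, not in the structures: the geometries are those of B3LYP-D3(BJ)/def2-SVP; a reaction energy is the difference between the separate, relaxed molecules of the two sides; electronic energies in the gas phase are used throughout. From M06-2X/def2-TZVP to ωB97M-V/def2-TZVP this step's reaction energy goes from -48.3 kcal/mol to -45.5 kcal/mol; the shift is +2.8 kcal/mol. In this class, with 367 steps counted, the shift has its median at +2.7 kcal/mol; +2.4 kcal/mol to +3.2 kcal/mol holds eight of ten; among those counted, this step lies inside that span. Given a further step of the class, the reaction energy at ωB97M-V/def2-TZVP is estimated as the one at M06-2X/def2-TZVP plus 2.7 kcal/mol; 0.5 kcal/mol is the margin (how far that span reaches from its median); the margin tells how well the one level can stand in for the other in this class, not how accurate either is. Applied to this step, the rule turns -48.3 kcal/mol into -45.6 kcal/mol (plus 2.7 kcal/mol); at ωB97M-V/def2-TZVP the calculation gives -45.5 kcal/mol; the difference, 0.1 kcal/mol, is inside the margin.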